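Student: How high is the barrier for this step, `C[C@]1(C[N:9](C)CCC[CH2:3][Br:7])CCN(c2c(F)cc3c(=O)c(C(=O)O)cn(C4CC4)c3c2C(F)(F)F)C1>>C[C@]1(C[N+:9]2(C)CCC[CH2:3]2)CCN(c2c(F)cc3c(=O)c(C(=O)O)cn(C4CC4)c3c2C(F)(F)F)C1.[Br-:7]`?

Tutor: Start with the groups on the reacting atoms. N9 is a neutral amine nitrogen that bears a methyl group, a methylene linking it to a saturated ring, and a chain of four carbons. C3 is the methylene at the far end of that chain, and it carries Br7. The carboxylic acid, cyclopropyl, fluorine and trifluoromethyl groups belong to the fused ring system, several bonds from N9.

Read left to right, the step is a cyclisation in which an amine expels bromide from its own chain. N9-C3 forms and C3-Br7 breaks. The product has a new five-membered ring. Its nitrogen bears a positive formal charge, and bromide is the anion.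

What would one expect from these structures? The forecaster reasoned that a neutral molecule has to give a cation and an anion here. It argued that only their mutual attraction and polarization of the large ring framework would stabilize those charges. N9 should be a good nucleophile as a trialkyl amine. The forecaster judged bromide a better leaving group than chloride. The forecaster inferred a figure for the barrier from these points. It reasoned that the ion pair should lie high in energy. The transition state should therefore be late, with the charges well separated. It expected C3-Br7 to be stretched and N9-C3 to be fairly short there. The forecaster assumed that the closing ring would favour a compact approach of the nitrogen.

Now the calculation. GFN2-xTB supplied the Wiberg bond orders. In the reactant the computed structure has C3-Br7 at 1.95 Å at the path's start. The saddle point shows N9-C3 of length 1.98 Å and C3-Br7 at 2.56 Å at the transition state. On the new bond, the guess of 2.03 Å for N9-C3 is 0.05 Å longer than the calculated value. The guess of 2.58 Å for C3-Br7 is 0.02 Å longer than the calculated value. What about the bonding between these atoms at the saddle point? Here the computation yields a bond order of 0.38 for N9-C3 beside a bond order of 0.50 for C3-Br7. In the product the ring bond appears with N9-C3 of length 1.51 Å at the path's end.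

That brings us back to your question. The zero is the starting minimum, with gas-phase electronic energy, save where noted. The source of both geometries and energies is OrbMol v2, a neural network potential. The climb comes out as a barrier that comes to 30.8 kcal/mol. The blind guess of 24.0 kcal/mol for the barrier lies 6.8 kcal/mol under the calculated value. On the product side, the calculation finds a reaction energy that comes to 7.8 kcal/mol between the minima at either end, the products staying together as an ion pair. The barrier belongs to one initial conformer. The potential approximates ωB97M-V/def2-TZVPD. The reaction energy is uphill only because nothing solvates the ions in the gas phase: in a polar solvent such a ring closure runs downhill, to the ammonium salt.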